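In `C[n:1]1[n:2][n:4][c:3](-c2ccccc2C=O)[n:7]1>>C[N-:1][N+:7]#[C:3]c1ccccc1C=O.[N:2]#[N:4]` the bonds that have to break are C3-N4 and N1-N2, and no bond forms between atoms that were apart; C3-N7 and N2-N4 remain, and each is a triple bond in the products.

The step drawn here, read from left to right, is a loss of dinitrogen from a 2,5-disubstituted tetrazole to a nitrile imine.

What is the starting molecule? It is `C[n:1]1[n:2][n:4][c:3](-c2ccccc2C=O)[n:7]1`, one neutral molecule built on a tetrazole ring of five atoms. Going round the ring, the atoms are N1, N2, N4, C3 and N7, and N7 is joined back to N1. Four of the ring atoms are nitrogen and one is carbon.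

What sits on the ring? N1 bears a methyl group. C3 bears a benzene ring, and the benzene carbon next to the point of attachment carries a formyl group. N2, N4 and N7 bear no substituent, and N7 stands between N1 and C3.

Which atoms leave? N2 and N4 are neighbours in the ring, and C3-N4 and N1-N2 are the two bonds that tie this pair to the other ring atoms. Once these two bonds are broken, N2 and N4 depart as `N#N`, a separate molecule.

What is new in the other product? `C[N-:1][N+:7]#[C:3]c1ccccc1C=O` has lost the five-membered ring and is an open chain of N1, N7 and C3. N1 now bears the methyl group and a formal negative charge, N7 bears a formal positive charge, and C3 is triply bonded to N7 and keeps its benzene ring. The formyl group is drawn alike on both sides.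

Electronic energies in the gas phase, barriers from the reactant at its lowest located minimum; both levels on geometries from B3LYP-D3(BJ)/def2-SVP.

Between B3LYP/def2-SVP and B3LYP-D3(BJ)/def2-SVP this step's barrier moves by -0.3 kcal/mol: from 44.6 kcal/mol to 44.3 kcal/mol.

The class's own record, 125 steps computed alike: a median move of 0.0 kcal/mol, eight of ten from -0.5 kcal/mol to +0.2 kcal/mol: this step lies inside that span.

The class's median move, 0.0 kcal/mol, is small: what counts on a next step of this class computed alike is the allowance: the barrier at B3LYP/def2-SVP with the median added came within 0.5 kcal/mol of the barrier at B3LYP-D3(BJ)/def2-SVP in eight of ten or more of these steps.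

On this step itself 44.6 kcal/mol with the median added gives 44.6 kcal/mol, 0.3 kcal/mol from the 44.3 kcal/mol at B3LYP-D3(BJ)/def2-SVP: within that allowance.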